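A: Read the groups off the drawing: `COC[C@@H:7]1[CH:2]=[CH:8][CH2:9][S@@:6](=O)[O:3]1>>COC/[CH:7]=[CH:2]/[CH:8]=[CH2:9].O=[S:6]=[O:3]`. C7 carries the methoxymethyl group and is bonded to the ring oxygen O3. O3 is bonded to S6, which also holds a second oxygen, drawn double-bonded, and is joined to the methylene C9. C2 and C8 share the ring double bond, and the ring has six atoms.

B: What kind of step is that?

A: As drawn, from left to right, this step is a retro-hetero-Diels-Alder loss of sulfur dioxide from a sultine to a diene.

B: Which bonds have to change?

A: C7-O3 breaks and C9-S6 breaks. C2-C7 and C9-C8 each rise to a double bond, C8-C2 drops to a single bond, and O3-S6 rises to a double bond.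

B: What would one expect from the structures alone?

A: The forecaster reasoned that the carbon-sulfur and carbon-oxygen bonds of this ring are weak. The forecaster expected the forming conjugated diene to help the fragmentation. It also expected the methoxymethyl group to stabilize developing positive character at C7 and lower the barrier.

B: And the energy balance?

A: The forecaster reasoned that a new sulfur-oxygen double bond and a conjugated diene would repay only part of the two lost sigma bonds. It expected the fragmentation into two molecules to remain uphill in pure electronic energy.

B: Then to the climb itself. What is the convention?

A: Energies are given in electronic energy at ωB97M-V/def2-TZVP//B3LYP-D3(BJ)/def2-SVP in the gas phase, unless something else is named, and a barrier is counted from the reactant at its lowest located minimum. The calculation gives a barrier in electronic energy above the reactant at its lowest located minimum at ωB97M-V/def2-TZVP//B3LYP-D3(BJ)/def2-SVP in the gas phase that comes to 24.8 kcal/mol.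

B: How does that stand against the forecast?

A: The blind forecast of 25.0 kcal/mol for the barrier in electronic energy above the reactant at its lowest located minimum at ωB97M-V/def2-TZVP//B3LYP-D3(BJ)/def2-SVP in the gas phase was 0.2 kcal/mol too high, which counts as a hit.

B: What stands beside that number?

A: Zero-point energy leaves a barrier in electronic energy with zero-point energy above the reactant at its lowest located minimum at ωB97M-V/def2-TZVP//B3LYP-D3(BJ)/def2-SVP in the gas phase that comes to 23.0 kcal/mol. Enthalpy comes with a barrier in enthalpy above the reactant at its lowest located minimum at ωB97M-V/def2-TZVP//B3LYP-D3(BJ)/def2-SVP in the gas phase that comes to 23.2 kcal/mol. For free energy there is a barrier in free energy (harmonic, 1 atm) above the reactant at its lowest located minimum at ωB97M-V/def2-TZVP//B3LYP-D3(BJ)/def2-SVP in the gas phase that comes to 23.0 kcal/mol.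

B: What does that last quantity stand for?

A: The free energy of activation is the free-energy difference between the transition state and the reactant, and it is the quantity that enters a rate constant.

B: And the low modes?

A: Their treatment yields a barrier in free energy (low modes after Grimme, 1 atm) above the reactant at its lowest located minimum at ωB97M-V/def2-TZVP//B3LYP-D3(BJ)/def2-SVP in the gas phase that comes to 22.7 kcal/mol.

B: The standard state?

A: The computed values are a barrier in free energy (harmonic, 1 M) above the reactant at its lowest located minimum at ωB97M-V/def2-TZVP//B3LYP-D3(BJ)/def2-SVP in the gas phase that comes to 23.0 kcal/mol and a barrier in free energy (low modes after Grimme, 1 M) above the reactant at its lowest located minimum at ωB97M-V/def2-TZVP//B3LYP-D3(BJ)/def2-SVP in the gas phase that comes to 22.7 kcal/mol.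

B: All of those count from the reactant at its lowest located minimum. Where else can the count begin?

A: The minimum at the reactant end of the path is a start of its own, and from it the calculation finds a barrier in electronic energy above the minimum at the reactant end of the path at ωB97M-V/def2-TZVP//B3LYP-D3(BJ)/def2-SVP in the gas phase that comes to 22.4 kcal/mol.

B: Where does the step lead?

A: The path has a reaction energy of 4.6 kcal/mol in electronic energy between the minima at the two ends of the path at ωB97M-V/def2-TZVP//B3LYP-D3(BJ)/def2-SVP in the gas phase.

B: And with the geometry level alone?

A: It has a reaction energy of 5.7 kcal/mol in electronic energy between the minima at the two ends of the path at B3LYP-D3(BJ)/def2-SVP in the gas phase.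

B: And the separated products?

A: They show a reaction energy of 9.6 kcal/mol in electronic energy between the separate, relaxed molecules of the two sides at ωB97M-V/def2-TZVP//B3LYP-D3(BJ)/def2-SVP in the gas phase. The blind forecast of 8.0 kcal/mol for the reaction energy in electronic energy between the separate, relaxed molecules of the two sides at ωB97M-V/def2-TZVP//B3LYP-D3(BJ)/def2-SVP in the gas phase was 1.6 kcal/mol too low, which counts as a hit.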